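You have three bonds to deal with, two to make and one to break, and you read them off the labelled reaction: `CC(=O)c1ccc([C:7]#[CH:4])cc1.C[S:1][OH:2]>>CC(=O)c1ccc([C:7](=[CH2:4])[S@@:1](C)=[O:2])cc1`. The step drawn here, read from left to right, is a syn addition of a sulfenic acid to an alkyne over five centres, giving the vinyl sulfoxide. What stands on the left? Two molecules. One is `[CH:4]#[C:7]c1ccc(C(C)=O)cc1`, a benzene ring with an acetyl group on one carbon and a terminal alkyne on the carbon opposite it. In that alkyne, C7 is the carbon bonded to the ring, and C4 is the end carbon, which carries a hydrogen of its own. The other is `C[S:1][OH:2]`, the sulfenic acid, with a methyl group on sulfur S1 and with H2 on O2. What stands on the right? One molecule, `[CH2:4]=[C:7](c1ccc(C(C)=O)cc1)[S@@:1](C)=[O:2]`, the vinyl sulfoxide. Which bonds are new there? C4-H2 forms at the end carbon, and C7-S1 forms at the ring-bearing carbon. Which bond is gone? O2-H2 breaks. C4-C7 is drawn triple on the left and double on the right, and the sulfur-oxygen bond is drawn single on the left and double on the right. Where does each group sit on the new alkene? C4 is a methylene end, holding the former H2 beside its own hydrogen, and C7 holds the ring and S1. S1 is drawn with a defined configuration. The class is one in which two molecules become one; energies, geometries and harmonic frequencies alike come from B3LYP-D3(BJ)/def2-SVP, gas phase; each reaction energy is the difference between the separate, relaxed molecules of the two sides: what the product side has, less what the reactant side has. A correction of +2.6 kcal/mol leads from this step's reaction energy of -26.8 kcal/mol in electronic energy to -24.2 kcal/mol with zero-point energy. Zero-point energy is what vibrations hold even at absolute zero; where two molecules join, part of their translation and rotation turns into new vibrations, which add to the product side's zero-point energy. For the 22,029 computed steps of whatever class in which two molecules become one, the largest with 28 non-hydrogen atoms, around a median of +4.5 kcal/mol, four in five of the corrections lie from +3.4 kcal/mol to +5.6 kcal/mol; for a step whose class is not counted, that gives: electronic reaction energy plus 4.5 kcal/mol, margin 1.1 kcal/mol. That margin comes from the classes counted, most of them cycloadditions, and holds less often outside them. Among 289 counted steps of this class the median correction is +2.9 kcal/mol; +2.7 kcal/mol to +3.1 kcal/mol holds four in five; this step's own correction lies under that range. On a further step of the class the estimate of the reaction energy with zero-point energy is its electronic reaction energy plus 2.9 kcal/mol, give or take 0.2 kcal/mol, that range's farthest reach from its median; the margins told here describe the correction's spread, not the reaction energy's accuracy. The coarser rule, worked on this step, gives -22.3 kcal/mol where the calculation has -24.2 kcal/mol: 1.9 kcal/mol apart, outside the coarser rule's margin of 1.1 kcal/mol. The class's rule on this step: -26.8 kcal/mol plus 2.9 kcal/mol gives -23.9 kcal/mol, 0.3 kcal/mol from the computed -24.2 kcal/mol, outside the class's margin of 0.2 kcal/mol; on this step the class's rule is the closer of the two.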